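Notes to self on one pair of rearrangements with a shared skeleton. The 2-pyridyl member is drawn as `CO[C:2]([O:7][C@@H:8](c1ccccn1)[CH:9]=[CH2:1])=[CH2:4]>>CO[C:2](=[O:7])[CH2:4][CH2:1]/[CH:9]=[CH:8]/c1ccccn1`, and the formyl member as `CO[C:2]([O:7][C@@H:8](C=O)[CH:9]=[CH2:1])=[CH2:4]>>CO[C:2](=[O:7])[CH2:4][CH2:1]/[CH:9]=[CH:8]/C=O`. Reading the first structure: C2 carries the methoxy group and O7, and it is double-bonded to the methylene end C4. O7 is tied to C8, and C8 carries a hydrogen, the varied group and C9, which is double-bonded to the end carbon C1. In both members C4-C1 forms and O7-C8 breaks. As drawn, C2-O7 rises to a double bond and C8-C9 gains double-bond character. C4-C2 drops to a single bond, and so does C9-C1.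

The one change is the group on C8, with 2-pyridyl in one member and formyl in the other. It sits directly on a reacting atom, the carbon of the breaking O7-C8 bond.

The forecaster pictured a polarized transition state with cation-like character on C8. It reasoned that the 2-pyridyl ring would stabilize that charge by conjugation with C8. The forecaster expected the formyl group to pull electron density away from that same carbon. It concluded that the 2-pyridyl member would have the lower barrier. It also guessed a size for the gap.

Unless something else is named, barriers are counted from the reactant at its lowest located minimum and given in electronic energy, in the gas phase, at ωB97M-V/def2-TZVP//B3LYP-D3(BJ)/def2-SVP. The blind forecast that the 2-pyridyl member would have the lower barrier holds: the barrier in electronic energy above the reactant at its lowest located minimum at ωB97M-V/def2-TZVP//B3LYP-D3(BJ)/def2-SVP in the gas phase for the 2-pyridyl member, 24.7 kcal/mol, is lower than that for the formyl member, 26.5 kcal/mol. As for the size of the gap, the blind forecast of 4.0 kcal/mol for the gap by which the 2-pyridyl member would lie below the other, both barriers taken in electronic energy above the reactant at its lowest located minimum at ωB97M-V/def2-TZVP//B3LYP-D3(BJ)/def2-SVP in the gas phase, came out 2.2 kcal/mol too large. Stated from the formyl side, the barrier in electronic energy above the reactant at its lowest located minimum at ωB97M-V/def2-TZVP//B3LYP-D3(BJ)/def2-SVP in the gas phase of the formyl member lies 1.8 kcal/mol above that of the 2-pyridyl member.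

Now the transition states. In the 2-pyridyl member the reacting atoms form a ring of six atoms, in a boat. The formyl member has a boat ring of six atoms as well, s-cis, with the oxygen of the non-reacting carbonyl group on the same side of its bond to C8 as the forming double bond C8-C9.

By bond order is meant the Wiberg bond order in the IAO basis, at B3LYP-D3(BJ)/def2-SVP. The bond to ask about next is O7-C8, on the carbon with the varied group, and then C4-C1. The two members are about the same in the C4-C1 distance, the O7-C8 distance, the share of its change in bond order that C4-C1 has made and the share of its change in bond order that O7-C8 has made, all at the transition state. Comparing the two bonds inside each structure, O7-C8 is further along than C4-C1 at the transition state of the 2-pyridyl member, and at the transition state of the formyl member, C4-C1 is less advanced than O7-C8. Where on the path do these saddle points sit? The transition state is early in both members.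

The step ends at the products `COC(=O)CC/C=C/c1ccccn1` and `COC(=O)CC/C=C/C=O`, and the reaction energy in electronic energy between the reactant and the product, each at its lowest located minimum at ωB97M-V/def2-TZVP//B3LYP-D3(BJ)/def2-SVP in the gas phase for the 2-pyridyl member, -38.5 kcal/mol, is higher than that for the formyl member, -41.0 kcal/mol. The geometry calculation has its own pair of barriers, and the barrier in electronic energy above the reactant at its lowest located minimum at B3LYP-D3(BJ)/def2-SVP in the gas phase for the formyl member, 18.9 kcal/mol, is higher than that for the 2-pyridyl member, 17.4 kcal/mol.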